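Groups at the reacting atoms first, straight off the drawing: `C[C:5]#[N+:9][O-:1].N#CC[N:3]=[CH2:4]>>C[C:5]1=[N:9][O:1][CH2:4][N:3]1CC#N`. The step drawn here, read from left to right, is a 1,3-dipolar cycloaddition of a nitrile oxide to an imine.

The nitrile oxide `C[C:5]#[N+:9][O-:1]` is a chain of four heavy atoms: a methyl group on C5, C5 triple-bonded to N9, and N9 bonded to O1. N9 carries the formal positive charge and O1 the formal negative one. The methyl group is the one substituent at the carbon end, and O1 is bonded to N9 alone. The imine `[CH2:4]=[N:3]CC#N` has its double bond between N3 and C4. C4 is a bare methylene end, with two hydrogens and no substituent. N3 bears a methylene group that carries a cyano group, so the cyano group stands one atom away from N3 and sits on no reacting atom directly.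

Now the pairing of the ends: C5 of the nitrile oxide meets N3 of the imine, and O1 meets C4. C5-N3 forms and O1-C4 forms, so two new bonds join the molecules. C5-N9 drops from a triple to a double bond, and N3-C4 drops to a single bond. The formal charges on N9 and O1 are absent from the drawn product, and every atom of both reactants stands in it.

What is new in `C[C:5]1=[N:9][O:1][CH2:4][N:3]1CC#N` is a five-membered ring running C5, N9, O1, C4, N3. C5 now bears the methyl group, a double bond to N9 and a single bond to N3. N3 bears three single bonds, and C4 is a ring methylene between N3 and O1.

Geometries from B3LYP-D3(BJ)/def2-SVP; on them electronic energies in the gas phase, barriers from the separated molecules. Between B3LYP-D3(BJ)/def2-SVP and B3LYP-D3(BJ)/def2-TZVP this step's barrier moves by +2.5 kcal/mol: from 5.8 kcal/mol to 8.3 kcal/mol. The 57 steps of its class computed alike show +3.1 kcal/mol in the median for that change, eight of ten between +2.1 kcal/mol and +4.2 kcal/mol: this step lies inside that span. Add the class's median to a barrier at B3LYP-D3(BJ)/def2-SVP: in eight of ten or more of these steps the sum lay within 1.1 kcal/mol of the barrier at B3LYP-D3(BJ)/def2-TZVP; on a next step of the class allow for as much. For this step the sum is 8.9 kcal/mol and the barrier at B3LYP-D3(BJ)/def2-TZVP 8.3 kcal/mol: 0.6 kcal/mol apart, within the allowance; without the median added the miss is 2.5 kcal/mol; this step is one of the 57 steps counted.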